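The forecaster's first thought on seeing `C=[CH:1][CH:7]=O` and `N[CH:9]=[O:2]` next to `C=[CH:1][C@H:9](N)[O:2][CH:7]=O` was a four-centre swap, and the forecaster pictured C1, C7, O2 and C9 closing into one small ring at the transition state. Before going into that reasoning, here is what the drawings alone say, for my own later reference.

In the reactants C1 is part of the vinyl group and is bonded to the formyl carbon C7. C9 is the carbon of the other reactant, double-bonded to O2 and carrying the amino group. In the product C9-C1 is a new bond, O2-C7 is a new bond, and C7-C1 is lost. C9-O2 drops to a single bond. So the formyl group sits on oxygen in the product, and C9 has taken its place on C1. The four reacting atoms make a ring of four.

Now the forecast, retold briefly. The forecaster thought the substituents would help only a little. It reasoned that the vinyl group could spread out some of the change at C1. It reasoned that the amino group should push density toward O2, so that O2 would attack C7 more readily. The forecaster judged C7 to be the best electrophile at hand. Against that, the forecaster argued that a neutral four-centre exchange that cleaves a carbon-carbon bond without a catalyst would have poor orbital overlap, and it expected no charge separation to help the ring. The barrier was therefore expected to be very high, above that of ordinary pericyclic additions. On the position of the saddle point, the forecaster reasoned that the bonds made and the bonds given up should roughly balance, so the step should be close to thermoneutral. From that balance and the symmetric look of the exchange, the forecaster concluded that the transition state would be central. For the geometry it expected C7-C1 to be clearly stretched, and it expected O2-C7 to be noticeably longer than a normal ester carbon-oxygen bond.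

On to the calculation, geometry before energies. The saddle point has C9-C1 at 2.01 Å and O2-C7 at 1.58 Å and C7-C1 at 1.89 Å at the transition state. A note on definitions before the bond orders: the charges are IAO charges and the bond orders are of Wiberg's kind, in the IAO basis, at B3LYP-D3(BJ)/def2-SVP on the data set's geometries. In the four-membered ring the calculation gives C9-C1 with a bond order of 0.40 at the transition state, O2-C7 with a bond order of 0.64 and C7-C1 with a bond order of 0.50. The carbonyl bond of the amide partner appears as C9-O2 with a bond order of 1.15. On the two new bonds: O2-C7 is further along than C9-C1 at the transition state. On the shares of change: C9-C1 has made 41% of its change in bond order at the transition state, and O2-C7 has made 58% of its change in bond order. For the third bond, C7-C1 has made 54% of its change in bond order. Over the set, the three forming and breaking bonds have made 51% of their change in bond order on average. The charges in the ring come out as -0.25 e on C1, 0.34 e on C7 and -0.43 e on O2, with 0.29 e on C9.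

For the energies, the convention comes next: energies are given in electronic energy at B3LYP-D3/TZVP in the gas phase, unless something else is named, and a barrier is counted from the separate reactants, each as the data set optimised it on its own. Bond orders and charges are ours, at B3LYP-D3(BJ)/def2-SVP on the geometries of the RGD1 data set; the energies are that set's own, at B3LYP-D3/TZVP; the set assigned the saddle point to this reaction with a trained classifier, and it reports no path followed from it at a DFT level. The calculation gives a 63.8 kcal/mol barrier in electronic energy at B3LYP-D3/TZVP in the gas phase (above the separate reactants, each as the data set optimised it on its own). Between the two sides it gives a reaction energy of -2.1 kcal/mol in electronic energy at B3LYP-D3/TZVP in the gas phase (between the molecules of the two sides, each as the data set optimised it on its own). For the way back the calculation gives a reverse barrier in electronic energy at B3LYP-D3/TZVP in the gas phase (above the product as the data set optimised it on its own) that comes to 65.8 kcal/mol.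

Now the verdicts, item by item. On the barrier: the blind forecast of 62.0 kcal/mol for the barrier in electronic energy at B3LYP-D3/TZVP in the gas phase (above the separate reactants, each as the data set optimised it on its own) was 1.8 kcal/mol too low, which counts as a hit. On where the saddle point sits: the blind forecast that the transition state would be central holds: the saddle point is central. On the new carbon-oxygen bond: the blind forecast of 1.95 Å for O2-C7 at the transition state was 0.37 Å too long. On the carbon-carbon bond of the ring: the forecast of 2.10 Å for C7-C1 was 0.21 Å too long.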